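Which bonds have to be made and broken in `CC(C)(c1ccccc1)[C:2]#[CH:4].Cl[B:7](Cl)[Cl:3]>>CC(C)(c1ccccc1)/[C:2](=[CH:4]/[Cl:3])[B:7](Cl)Cl`? C2-B7 and C4-Cl3 form, and B7-Cl3 breaks. The step drawn here, read from left to right, is a haloboration of an alkyne, boron and the halogen adding to one side over four centres.

What is the carbon partner? It is a terminal alkyne, with C2 and C4 joined by a triple bond. C4 is the terminal carbon and carries one hydrogen.

What sits at C2? Its one further substituent is a quaternary carbon, which bears two methyl groups and a phenyl ring. The two alkyne carbons therefore differ as drawn: C4 has a hydrogen, and C2 has this branched carbon group.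

What is the boron partner? It is boron trichloride, a neutral molecule in which B7 has three bonds, all to chlorine. Cl3 is one of these three chlorine atoms, and the other two carry no label.

Which four atoms take part in the exchange of bonds? They are C2 and C4 from the alkyne, with B7 and Cl3 from boron trichloride.

What is new in the product? C2 now bears the dichloroboryl group through B7, and C4 bears Cl3 beside its hydrogen. C2-C4 is a double bond there, and as drawn it has B7 and Cl3 on the same side.

On geometries from B3LYP-D3(BJ)/def2-SVP throughout: electronic energies in the gas phase, with barriers from the separated molecules. At M06-2X/def2-TZVP this step's barrier is 21.2 kcal/mol, at ωB97M-V/def2-TZVP 18.8 kcal/mol: a move by -2.4 kcal/mol. Its class, 53 steps computed alike, has a median of -2.4 kcal/mol for that change, with eight of ten from -3.1 kcal/mol to -1.9 kcal/mol: this step lies inside that span. For a next step of this class computed alike, add the class's median to its barrier at M06-2X/def2-TZVP and allow 0.7 kcal/mol either way for the barrier at ωB97M-V/def2-TZVP: eight of ten or more of the counted steps lay inside. This step's own barriers, 21.2 kcal/mol at M06-2X/def2-TZVP and 18.8 kcal/mol at ωB97M-V/def2-TZVP, differ by 2.4 kcal/mol; adding the median gives 18.8 kcal/mol and leaves 0.0 kcal/mol: within the allowance. This step is one of the 53 steps counted.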